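`[CH:6]#[N+:3][NH-:1].C/[CH:8]=[CH:9]/[N+](=O)[O-]`

Which bonds have to be made and broken among N1, N3, C6, C8 and C9 in `[CH:6]#[N+:3][NH-:1].C/[CH:8]=[CH:9]/[N+](=O)[O-]>>C[C@H:8]1[NH:1][N:3]=[CH:6][C@@H:9]1[N+](=O)[O-]`?

The step drawn here, read from left to right, is a 1,3-dipolar cycloaddition of a nitrile imine to an alkene.

C6-C9 and N1-C8 are the two new bonds on the product side. No link between two atoms is gone: C9-C8 drops to a single bond, and C6-N3, a triple bond in the reactant, stands as a double bond in the product.

What does each reactant carry at these atoms? In the nitrile imine, N3 bears the positive formal charge and N1 the negative one, with one hydrogen on N1 and one on C6. The alkene is drawn trans: C8 bears a methyl group and one hydrogen, C9 a nitro group and one hydrogen.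

What stands on the product side? One neutral molecule, a ring of five atoms running N1, N3, C6, C9, C8, with no formal charge on N1 or N3. C8 and C9 are stereocentres, each drawn with a defined configuration.

All energies are electronic energies in the gas phase; each reaction energy is taken between the separate, relaxed molecules of the two sides; both levels are run on one set of geometries, from B3LYP-D3(BJ)/def2-SVP.

The reaction energy of this step is -61.8 kcal/mol at B3LYP-D3(BJ)/def2-SVP, -66.4 kcal/mol at ωB97M-V/def2-TZVP, a shift of -4.6 kcal/mol.

Within the class, over 323 counted steps, the median shift is -5.1 kcal/mol, with eight of ten between -6.4 kcal/mol and -2.9 kcal/mol; this step is among those counted and lies inside that span.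

Given a further step of the class, the class's rule gives that step's reaction energy at ωB97M-V/def2-TZVP as the one at B3LYP-D3(BJ)/def2-SVP less 5.1 kcal/mol; 2.2 kcal/mol is the margin (how far that span reaches from its median); that margin is on the change of level alone.

On this step: -61.8 kcal/mol less 5.1 kcal/mol gives -66.9 kcal/mol; the value computed at ωB97M-V/def2-TZVP is -66.4 kcal/mol, 0.5 kcal/mol away, inside the margin.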